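`Cl[C:7]([CH:5]=[CH2:4])=[CH2:6].c1coc(C[CH:1]=[O:9])c1`

What does exchanging the chlorine on C7 for bromine do to the barrier, the transition state and the reaction energy of this ring-forming addition to an aldehyde?

Both reactions share the aldehyde `[O:9]=[CH:1]Cc1ccco1`, whose carbonyl group joins C1 to O9 and whose C1 bears a methylene group with a furan ring. Both also share the four-carbon chain of the diene, with C4 and C6 as its ends and C5 and C7 inside it. The chloro member is drawn as `Cl[C:7]([CH:5]=[CH2:4])=[CH2:6].c1coc(C[CH:1]=[O:9])c1>>Cl[C:7]1=[CH:5][CH2:4][C@@H:1](Cc2ccco2)[O:9][CH2:6]1`. The bromo member differs in one atom, with the diene `[CH2:4]=[CH:5][C:7](=[CH2:6])Br` in place of `[CH2:4]=[CH:5][C:7](=[CH2:6])Cl`. In each, C4-C1 forms and C6-O9 forms, and a six-membered ring closes that holds C1, C4, C5, C7, C6 and O9. C5-C7 rises to a double bond, and C1-O9, C4-C5 and C6-C7 each drop to a single bond.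

The halogen sits on C7. C7 itself takes part in neither new bond. It is the direct neighbour of C6, which gains the bond to O9, and C5 stands between C7 and C4, which gains the bond to C1. How high is the barrier for each member? At the transition state, how do C6-O9, the new bond next to the halogen, and C4-C1 compare? Where does each reaction end?

Energies come in at this point, and unless something else is named, barriers are counted from the separated molecules and given in electronic energy, in the gas phase, at ωB97M-V/def2-TZVP//B3LYP-D3(BJ)/def2-SVP. In this pair, going from the bromo member to the chloro member raises the barrier in electronic energy above the separated molecules at ωB97M-V/def2-TZVP//B3LYP-D3(BJ)/def2-SVP in the gas phase by 1.1 kcal/mol, from 23.6 kcal/mol to 24.7 kcal/mol.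

Each member's transition state comes next. By bond order is meant the Wiberg bond order in the IAO basis, at B3LYP-D3(BJ)/def2-SVP. In the chloro member the reacting atoms form a ring of six atoms, endo, and in the bromo member they form a ring of six atoms, endo. The halogen stands next to C6, and the bond to ask about next is C6-O9: how long is it, and how much of its change in bond order has it made? The same two questions go to C4-C1, the new bond at the other end of the chain. The two members are about the same in the C4-C1 distance, the C6-O9 distance, the share of its change in bond order that C4-C1 has made and the share of its change in bond order that C6-O9 has made, all at the transition state. As for the position along the path, the transition state is central in both members.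

The products remain. Each has the halogen on C7 in the new ring, with C7 doubly bonded to C5. Where does each step end? The reaction energy in electronic energy between the separate, relaxed molecules of the two sides at ωB97M-V/def2-TZVP//B3LYP-D3(BJ)/def2-SVP in the gas phase for the chloro member, -28.9 kcal/mol, is higher than that for the bromo member, -30.7 kcal/mol.

A second method in the calculation sets the two barriers side by side, and the barrier in electronic energy above the separated molecules at B3LYP-D3(BJ)/def2-SVP in the gas phase for the bromo member, 18.5 kcal/mol, and that for the chloro member, 18.6 kcal/mol, are about the same.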